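Groups on the reacting atoms, as drawn: `N/[N:8]=[CH:5]\N` has an amino group on N8 and an amino group on C5, and C5 also carries one hydrogen and is doubly bonded to N8. `[H]/N=[CH:6]\[NH2:7]` is formamidine: C6 carries one hydrogen, a doubly bonded imine nitrogen with its own hydrogen, and the amino nitrogen N7. The two molecules give `[H]/N=[CH:6]\[N:8](N)[CH:5](N)[NH2:7]`. A class means here the same pattern of bonds that form, break or change their order, between the same elements; its members are steps of two public data sets, computed anew.

Two bonds form and one breaks here, and a fourth bond changes its order. C5-N7 forms, joining the amino nitrogen of the formamidine to the carbon of the other molecule. N8-C6 forms, joining the nitrogen that bears the amino group to the formamidine carbon. N7-C6 breaks, taking N7 off the carbon that carried it in the reactant. C5-N8 drops to a single bond, and those two atoms stay bonded. Every hydrogen stays on the atom that carries it in the reactants, and the amino groups on N8 and C5 stay in place, as does the imine unit on C6. At the saddle point C5, N7, C6 and N8 make a ring of four atoms, linked in that order.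

New in the product: C5 now has single bonds alone and bears two amino groups, N7 being one of them, while N8 bears C5, its amino group and the C6 imine unit.

Counted from the separated molecules: electronic energies, gas phase, geometries from B3LYP-D3(BJ)/def2-SVP throughout. At M06-2X/def2-TZVP this step's barrier is 52.7 kcal/mol, at ωB97M-V/def2-TZVP 51.5 kcal/mol: a move by -1.2 kcal/mol. Among the 106 steps of its class computed alike the median move is -0.8 kcal/mol; between -1.7 kcal/mol and 0.0 kcal/mol lie eight of ten: this step lies inside that span. Add the class's median to a barrier at M06-2X/def2-TZVP: in eight of ten or more of these steps the sum lay within 0.9 kcal/mol of the barrier at ωB97M-V/def2-TZVP; on a next step of the class allow for as much. On this step itself 52.7 kcal/mol with the median added gives 51.9 kcal/mol, 0.4 kcal/mol from the 51.5 kcal/mol at ωB97M-V/def2-TZVP: within that allowance; without the median added the miss is 1.2 kcal/mol; this step is itself among the 106 steps counted.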